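At the reactant end stand two species: hydroxide, `[OH-:6]`, and bromocyclopentane, `C1C[C@H:9]([Br:4])[CH2:8]C1`. The ring is made of five carbon atoms. C9 carries the bromine Br4, and its ring neighbour C8 carries the hydrogen H8. The oxygen O6 bears the negative charge.

The products are water `[OH2:6]`, bromide `[Br-:4]` and cyclopentene `[CH:8]1=[CH:9]CCC1`. Reading one side against the other gives the list of changes. O6-H8 forms. H8-C8 breaks. C9-Br4 breaks. C8-C9 rises to a double bond. The shape of the transition state is anti.

Three things are open. Does all this happen in a single passage or with a stop on the way? Do the bonds change one after the other or side by side? Where on the path is the top, and how high is it?

Two conventions are needed for what comes next. For the bonds, by bond order is meant the Wiberg bond order in the IAO basis. For the energies, what follows is electronic energy at B3LYP-D3(BJ)/ma-def2-SVP (with p functions on hydrogen) in a conductor-like polarizable continuum model of acetonitrile wherever nothing else is named, with each barrier counted from the complex of the two partners; the geometries were optimised in that medium too.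

On the number of passages, the path runs in one stage.

Now to the climb. The things to look at are the gap between oxygen and hydrogen, the hold of the ring carbon on that hydrogen, and the hold of the other carbon on bromine. 27% into the stretch of the path in which the bonds change, the electronic energy at B3LYP-D3(BJ)/ma-def2-SVP (with p functions on hydrogen) in a conductor-like polarizable continuum model of acetonitrile stands at 4.7 kcal/mol above the complex of the two partners; O6-H8 is 1.74 Å long (bond order 0.13), H8-C8 is 1.14 Å long (0.77), C9-Br4 is 2.25 Å long (0.72).

Where is the top? In the calculation the transition state lies at 45% of the stretch of the path in which the bonds change. With the bond changes as the yardstick, judged by how far the bond changes have come, the transition state is early.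

How are the atoms placed at that top? The same three bonds are the ones to read. 45% into the stretch of the path in which the bonds change, the electronic energy at B3LYP-D3(BJ)/ma-def2-SVP (with p functions on hydrogen) in a conductor-like polarizable continuum model of acetonitrile stands at 6.9 kcal/mol above the complex of the two partners; O6-H8 is 1.51 Å long (bond order 0.25), H8-C8 is 1.23 Å long (0.62), C9-Br4 is 2.40 Å long (0.51).

How high is that in the usual terms of a barrier? The optimised saddle point stands for a 6.9 kcal/mol barrier in electronic energy above the complex of the two partners at B3LYP-D3(BJ)/ma-def2-SVP (with p functions on hydrogen) in a conductor-like polarizable continuum model of acetonitrile. A second functional on the same geometries returns a 9.4 kcal/mol barrier in electronic energy above the complex of the two partners at ωB97M-V/def2-TZVP//B3LYP-D3(BJ)/ma-def2-SVP (with p functions on hydrogen) in a conductor-like polarizable continuum model of acetonitrile.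

Does the hydrogen leave carbon as it arrives at oxygen, or is there a gap between the two events? As for these two bonds, along the path H8-C8 and O6-H8 change together. At the top itself, at the transition state, H8-C8 and O6-H8 are about equally far along.

And the bromine, relative to the hydrogen on the neighbouring carbon? Here along the path C9-Br4 and H8-C8 change together.

What remains is the product side of the path. The question there is where the hydrogen now sits, and what is left of the two old bonds. 74% into the stretch of the path in which the bonds change, the electronic energy at B3LYP-D3(BJ)/ma-def2-SVP (with p functions on hydrogen) in a conductor-like polarizable continuum model of acetonitrile stands at 15.3 kcal/mol below the complex of the two partners; O6-H8 is 0.99 Å long (bond order 0.74), H8-C8 is 1.80 Å long (0.10), C9-Br4 is 2.58 Å long (0.11).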